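This case is best discussed by first separating what the forecaster could see from what it could not. It worked from the structures, the bonds that change, the level, the medium and the question asked, and it saw no number of the calculation. The reaction as drawn is `S(=O)(C)(=O)N[c:4]1cc(Cl)c(CNC(=O)c2ccc(C(C)(O)C)cc2)[cH:1][cH:7]1.[CH3:9]>>c1cc(C(O)(C)C)ccc1C(=O)NCC1C(=C[C:4](NS(=O)(C)=O)[C@H:7]([CH:1]=1)[CH3:9])Cl`. C7 carries a hydrogen and stands between C1 and C4 in the six-membered ring, and C4 bears the nitrogen of the sulfonamide group. In the product C7 bears both its hydrogen and the methyl carbon C9. The drawing shows an addition of a small carbon radical to a carbon of a six-membered aromatic ring.

The forecaster reasoned that attack at C7 would leave a delocalized cyclohexadienyl radical. It reasoned that the new carbon-carbon bond would more than repay what the ring gives up, and that the transition state would be early. The forecaster thought that the nitrogen lone pair on C4 might give some stabilization, tempered by the sulfonyl group. It expected only a slight lowering of the barrier against plain benzene, because the methyl radical would be nearly neutral in polarity. The forecaster judged that joining two species into one would add an entropy cost to the electronic barrier, and mistakenly took that cost to be partly offset by zero-point and thermal terms, although zero-point energy raises the barrier of such an addition. The forecaster inferred one figure for the free-energy barrier from these terms. The forecaster reasoned that an early transition state should keep the forming C7-C9 bond long beyond a normal single bond, and it guessed one distance for it.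

For the energies that come next, gas-phase free energy (Grimme's treatment of low modes, at 298 K and 1 atm) is meant, measured from the separate molecules. The source of both energies and geometries is OrbMol v2 (a neural network potential).

The step as drawn comes with a reaction energy of -5.2 kcal/mol, between the separate, relaxed molecules of both sides. The transition state defines a barrier of 17.7 kcal/mol. The blind forecast of 15.0 kcal/mol for the barrier proved 2.7 kcal/mol too low. The path started from one initial conformer.

The geometry comes next. Two ring bonds meet at C7, and the computed structures show C7-C4 measuring 1.39 Å at the path's start and C1-C7 measuring 1.38 Å in the path's first minimum. Beside these stand C7-C4 measuring 1.42 Å at the saddle and C1-C7 measuring 1.41 Å at the saddle point. The optimised product has a C7-C4 length of 1.50 Å at the product end of the path and C1-C7 measuring 1.50 Å at the product end of the path.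

There remains the one bond drawn as forming. The product shows C7-C9 of length 1.55 Å at the path's product end. The saddle point has C7-C9 of length 2.19 Å at the saddle point. The forecast of 2.30 Å for C7-C9 turned out 0.11 Å too long. The potential imitates ωB97M-V/def2-TZVPD. The energy of the separated reactants was raised by four tenths of a kcal/mol, a correction fitted to DFT on related steps.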